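`C/[N:9]=[N+:2](\C)[N-:6]C.C[C:3]#[C:7]C(F)(F)F`

Let us start at the board with what the two structures carry. The nitrogen chain has three atoms, N9, N2 and N6, and each of the three bears a methyl group. N9 is drawn with a double bond to N2, while N2 is drawn positive and N6 negative. In the alkyne, C3 bears a methyl group and C7 bears a trifluoromethyl group, with a triple bond between these two carbons. Written out, the step is `C/[N:9]=[N+:2](\C)[N-:6]C.C[C:3]#[C:7]C(F)(F)F>>C[N:9]1[N:2](C)[N:6](C)[C:7](C(F)(F)F)=[C:3]1C`.

The step drawn here, read from left to right, is a 1,3-dipolar cycloaddition of an azimine to an alkyne.

Now we read the bonds off the drawing. Two new bonds must form, N9-C3 and N6-C7, and they close a ring of five atoms: N9, N2, N6, C7 and C3. N9-N2 drops to a single bond. C3-C7 is triple on the left and double on the right. N2-N6 is drawn single on both sides, and we leave it at that. In the ring as drawn, C7 with its trifluoromethyl group is bonded to N6, and C3 with its methyl group is bonded to N9, while the methyl group on N2 stays on the middle nitrogen.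

Several things are open on this board. How high is the barrier to this ring closure? Where along the path does the transition state lie? Do N9-C3 and N6-C7 change together, or one after the other? And what energy separates the two ends of the path?

Our conventions come next. What follows is electronic energy at B3LYP-D3(BJ)/def2-SVP in the gas phase wherever nothing else is named, with each barrier counted from the complex of the two partners. For the bonds, the bond orders are of Wiberg's kind, in the IAO basis.

We begin on the climb and watch the two gaps, N9-C3 and N6-C7, where the new bonds are to stand. 25% into the stretch of the path in which the bonds change, the electronic energy at B3LYP-D3(BJ)/def2-SVP in the gas phase stands at 13.2 kcal/mol above the complex of the two partners; N9-C3 is 2.44 Å long (bond order 0.13), N6-C7 is 2.42 Å long (0.13).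

Now we look for the saddle point on this stretch. The transition state lies at 46% of the stretch of the path in which the bonds change, and judged by how far the bond changes have come, the transition state is early. The climb to that saddle point is a barrier in electronic energy above the complex of the two partners at B3LYP-D3(BJ)/def2-SVP in the gas phase that comes to 15.6 kcal/mol. Beside it we set a barrier in electronic energy above the complex of the two partners at ωB97M-V/def2-TZVP//B3LYP-D3(BJ)/def2-SVP in the gas phase that comes to 17.1 kcal/mol.

What of the two forming bonds at that geometry? At the transition state, N9-C3 and N6-C7 are about equally far along. Each of them can be traced along the stretch as well: N9-C3 is half changed at 62% of the stretch of the path in which the bonds change, and N6-C7 is half changed at 63% of that stretch.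

How many stages does the path run through between its two ends? The path runs in one stage.

Next we return to the same two distances, and to the ring of N9, N2, N6, C7 and C3 that they close. 97% into the stretch of the path in which the bonds change, the electronic energy at B3LYP-D3(BJ)/def2-SVP in the gas phase stands at 26.3 kcal/mol below the complex of the two partners; N9-C3 is 1.49 Å long (bond order 1.04), N6-C7 is 1.59 Å long (0.94). The point at 97% of that stretch is not the path's end: its energy stands 20.4 kcal/mol above the minimum at the product end of the path. The step as a whole carries a reaction energy in electronic energy between the minima at the two ends of the path at B3LYP-D3(BJ)/def2-SVP in the gas phase that comes to -46.7 kcal/mol.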